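What can be trusted before any number arrives? Only the drawing: `C/[CH:6]=[CH:5]/[CH:8]=[CH2:3].C[C:4](C(=O)C(F)(F)F)=[CH2:2]>>C[C@H:6]1[CH:5]=[CH:8][CH2:3][CH2:2][C@@:4]1(C)C(=O)C(F)(F)F`. In `[CH2:3]=[CH:8]/[CH:5]=[CH:6]/C` a methyl group sits on C6, while C3 is a methylene end. In `[CH2:2]=[C:4](C)C(=O)C(F)(F)F` C4 carries a methyl group and the trifluoroacetyl group, and C2 is a methylene end. The carbonyl carbon bonded to C4 bears the trifluoromethyl group. As drawn, from left to right, this step is a Diels-Alder reaction.

Two bonds form, C3-C2 and C6-C4, and the drawn product holds a ring of six carbons. C8-C5 rises to a double bond, while C3-C8, C5-C6 and C2-C4 each drops to a single bond. At the saddle point the reacting atoms form a ring of six atoms, and the calculation has this transition state endo, with the carbonyl of the trifluoroacetyl group s-cis to the reacting C2-C4 double bond.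

How high is the barrier, then? And can one figure carry that name, or does it depend on how the energy is obtained? Those questions need a stated convention. To fix the terms, unless the sentence names something else, read every energy as electronic energy at ωB97M-V/def2-TZVP on geometries from B3LYP-D3(BJ)/def2-SVP in the gas phase and every barrier as measured from the separated molecules. On that footing the step has a 15.2 kcal/mol barrier above the separated molecules, in electronic energy at ωB97M-V/def2-TZVP//B3LYP-D3(BJ)/def2-SVP in the gas phase.

What happens if the geometries stay untouched and only the energy method is exchanged? The test is direct: with the saddle point and the minima on both sides kept as optimised at B3LYP-D3(BJ)/def2-SVP, the barrier in electronic energy above the separated molecules in the gas phase comes to 7.0 kcal/mol at B3LYP-D3(BJ)/def2-SVP, 12.0 kcal/mol at M06-2X/6-311+G(d,p), 13.0 kcal/mol at ωB97X-D/6-311+G(d,p), 10.8 kcal/mol at ωB97X-D/def2-SVP and 15.2 kcal/mol at ωB97M-V/def2-TZVP.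

Each of those figures needs a baseline, and the natural one is the method that produced the geometries. Against that baseline, in electronic energy in the gas phase, the change from B3LYP-D3(BJ)/def2-SVP to M06-2X/6-311+G(d,p)//B3LYP-D3(BJ)/def2-SVP raises the barrier, counted from the separated molecules, by 5.0 kcal/mol. On the same count, in electronic energy in the gas phase, the change from B3LYP-D3(BJ)/def2-SVP to ωB97X-D/6-311+G(d,p)//B3LYP-D3(BJ)/def2-SVP raises the barrier, counted from the separated molecules, by 6.0 kcal/mol. The third comparison is this: in electronic energy in the gas phase, the change from B3LYP-D3(BJ)/def2-SVP to ωB97X-D/def2-SVP//B3LYP-D3(BJ)/def2-SVP raises the barrier, counted from the separated molecules, by 3.8 kcal/mol.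

A sceptic still has to ask about the surroundings of the reacting molecules. What does a continuum around them do to the barrier? The calculation tests this four times. In the first test, at B3LYP-D3(BJ)/def2-SVP, in electronic energy, a conductor-like polarizable continuum model of toluene in place of the gas phase moves the barrier, counted from the separated molecules, by 0.2 kcal/mol: the two values count as about the same. In the second, at B3LYP-D3(BJ)/def2-SVP, in electronic energy, the SMD (solvation model based on density) continuum model of toluene in place of the gas phase moves the barrier, counted from the separated molecules, by 0.1 kcal/mol: the two values count as about the same. In the third, at B3LYP-D3(BJ)/def2-SVP, in electronic energy, a conductor-like polarizable continuum model of acetonitrile in place of the gas phase moves the barrier, counted from the separated molecules, by 0.6 kcal/mol: the two values count as about the same. In the fourth, at B3LYP-D3(BJ)/def2-SVP, in electronic energy, the SMD (solvation model based on density) continuum model of acetonitrile in place of the gas phase moves the barrier, counted from the separated molecules, by 0.7 kcal/mol: the two values count as about the same.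

One question remains: where does the step lead once the ring has closed? The step has a -33.9 kcal/mol reaction energy between the minima at the two ends of the path, in electronic energy at B3LYP-D3(BJ)/def2-SVP in the gas phase. The path shows a -37.6 kcal/mol reaction energy between the minima at the two ends of the path, in electronic energy at ωB97M-V/def2-TZVP//B3LYP-D3(BJ)/def2-SVP in the gas phase.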